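Student: Which bonds change in this step, and what margin do I keep when I carry its result to a further step of its class?

Tutor: Begin with the groups at the reacting atoms in `[CH2:8]=[S+:9][O-:5].C[C:6](C)=[CH:4]C(=O)C(F)(F)F>>C[C:6]1(C)[CH2:8][S:9][O:5][C@H:4]1C(=O)C(F)(F)F`: C6 bears two methyl groups, and C4, its partner in the double bond, bears one hydrogen and the trifluoroacetyl group. The step drawn here, read from left to right, is a 1,3-dipolar cycloaddition of a sulfine (a thiocarbonyl oxide) to an alkene. The left side holds two molecules. In the sulfine, C8 is a methylene end, double-bonded to S9; S9 carries the formal positive charge and is joined to O5, which carries the formal negative charge. The alkene is the second molecule, with no ring in it. The right side holds one molecule, a ring of five atoms, with O5, S9, C8, C6 and C4 in that order round it. Two bonds are new there: C8-C6 forms between the methylene end and the carbon with the two methyl groups, and O5-C4 forms between the sulfine oxygen and the carbon with the trifluoroacetyl group. C8-S9 drops to a single bond. C6-C4 drops to a single bond. The formal charges on S9 and O5 are gone from the product. C4 is a stereocentre as drawn, with its hydrogen, O5, C6 and the trifluoroacetyl group around it.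

Only the level of the energy changes: the geometries are those of B3LYP-D3(BJ)/def2-SVP; the energies are electronic, in the gas phase; reaction energies are differences between the separate, relaxed molecules of the two sides. At B3LYP-D3(BJ)/def2-SVP this step's reaction energy is -36.9 kcal/mol; at ωB97M-V/def2-TZVP it is -28.4 kcal/mol: a shift of +8.5 kcal/mol. Among the 512 steps counted for this class, shifts run from +6.5 kcal/mol to +9.6 kcal/mol in eight cases of ten, with a median of +8.1 kcal/mol; among those counted, this step lies inside that span. For a further step in this class, the estimate of the reaction energy at ωB97M-V/def2-TZVP is the value at B3LYP-D3(BJ)/def2-SVP plus 8.1 kcal/mol, with a margin of 1.6 kcal/mol, that span's farthest reach from its median; such a margin covers the move from one level to the other and says nothing of the error left at the second. This step by the rule: -36.9 kcal/mol plus 8.1 kcal/mol comes to -28.8 kcal/mol, against -28.4 kcal/mol at ωB97M-V/def2-TZVP; 0.4 kcal/mol apart, inside the margin.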